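Which bonds have to be made and broken here? You can name every one of them by its atom labels, with the step in front of you: `O=C1C=CC(=O)[CH:4]=[C:5]1Cl.FC(F)(F)[C:8](=[O:3])[O:1][OH:7]>>O=C1C=CC(=O)[C@H:4]2[C@:5]1(Cl)[O:7]2.FC(F)(F)[C:8]([OH:3])=[O:1]`. The step drawn here, read from left to right, is an epoxidation of an alkene by a peracid (the Prilezhaev reaction).

Take the left side. `O=C1C=CC(=O)[C:5](Cl)=[CH:4]1` is a six-membered ring of carbon atoms with two carbonyl groups at opposite positions and two carbon-carbon double bonds between them. One of those double bonds joins C4 and C5. C4 bears a hydrogen atom, C5 bears the chlorine, and each of the two is bonded to a carbonyl carbon of the ring. The other double bond of the ring stays as drawn, and the two carbonyl groups stay as drawn too.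

What is the partner? `[O:3]=[C:8]([O:1][OH:7])C(F)(F)F` is the peracid. C8 carries the trifluoromethyl group, a double bond to O3 and a single bond to O1. O1 is bonded to O7, and O7 is bonded to H7.

Which oxygen ends up on the ring? It is O7, the one that bears H7. Three bonds form and two break. C5-O7 forms and C4-O7 forms. O7-O1 breaks and O7-H7 breaks. H7-O3 forms, a new bond at the carbonyl oxygen of the peracid. Three further bonds change their order as drawn. C5-C4 drops to a single bond. O1-C8 rises to a double bond, and C8-O3 drops to a single bond.

What is new on the right? `O=C1C=CC(=O)[C@@:5]2(Cl)[O:7][C@@H:4]12` holds a three-membered ring of C4, C5 and O7 on the six-membered ring, with C4 bearing hydrogen and O7, and C5 bearing chlorine and O7. The other product, `[O:1]=[C:8]([OH:3])C(F)(F)F`, is trifluoroacetic acid, where O1 is the carbonyl oxygen and O3 is the hydroxyl oxygen bearing the former H7.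

In this class two molecules meet at the saddle point; level, geometries and harmonic frequencies: B3LYP-D3(BJ)/def2-SVP; ideal gases, 298.15 K, 1 atm each; barriers count from the separated molecules. A Gibbs free energy of activation adds to the electronic barrier the changes in zero-point energy, thermal enthalpy and, times minus the temperature, entropy. 13.3 kcal/mol in electronic energy, 24.1 kcal/mol in free energy: a correction of +10.8 kcal/mol. Two molecules become one unit at the saddle point, so free motion turns into vibration: the entropy term alone comes to +11.3 kcal/mol. In the 177 reactions counted for this class the median correction is +10.8 kcal/mol, four in five from +10.2 kcal/mol to +11.8 kcal/mol; here it lies inside that range. Adding 10.8 kcal/mol to the electronic barrier of each of these reactions gave the one in free energy to within 1.0 kcal/mol in at least four cases in five: the margin to keep. 13.3 kcal/mol plus 10.8 kcal/mol makes 24.1 kcal/mol; computed: 24.1 kcal/mol; the gap, 0.0 kcal/mol, lies inside the margin. B3LYP-D3(BJ)/def2-SVP puts this step's electronic barrier too low. On the same geometries ωB97M-V/def2-TZVP gives this step an electronic barrier of 26.4 kcal/mol, though it may overshoot there.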